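One bond has to be made and one broken in `C[C:1]([O:5][C@@H:6](C1OCCO1)[CH:9]=[CH2:4])=[NH:3]>>C[C:1](=[O:5])[NH:3][CH2:4]/[CH:9]=[CH:6]\C1OCCO1`: N3-C4 forms and O5-C6 breaks. The step drawn here, read from left to right, is a [3,3]-sigmatropic rearrangement of an allylic imidate to an amide (the Overman type). The drawn structures ask for two further changes at each end of the chain. On the carbon that bears the methyl group, C1-O5 rises to a double bond and N3-C1 drops to a single bond. Along the allyl part, C6-C9 rises to a double bond and C9-C4 drops to a single bond. C6 carries the five-membered ring with its two oxygen atoms, and that ring is drawn alike on both sides. C4 ends as a methylene carbon bound to nitrogen. At the saddle point the reacting atoms N3, C1, O5, C6, C9 and C4 form a ring of six atoms, a chair. This saddle point and the minima on both sides were optimised at B3LYP-D3(BJ)/def2-SVP in the gas phase. How high does the saddle point stand above the reactant, what energy separates reactant and product, and how far do these numbers differ when other levels are applied to the same structures? Throughout, the level is B3LYP-D3(BJ)/def2-SVP in the gas phase, the energies are given in electronic energy and a barrier is counted from the reactant at its lowest located minimum, unless something else is named. The calculation assigns the step a barrier that comes to 35.6 kcal/mol in electronic energy above the reactant at its lowest located minimum at B3LYP-D3(BJ)/def2-SVP in the gas phase. Across the saddle point, the step closes with a reaction energy of -18.5 kcal/mol in electronic energy between the reactant and the product, each at its lowest located minimum at B3LYP-D3(BJ)/def2-SVP in the gas phase. The first single point uses M06-2X/6-311+G(d,p). The step now has a barrier that comes to 41.6 kcal/mol in electronic energy above the reactant at its lowest located minimum at M06-2X/6-311+G(d,p)//B3LYP-D3(BJ)/def2-SVP in the gas phase. Reactant and product are separated by a reaction energy of -15.2 kcal/mol in electronic energy between the reactant and the product, each at its lowest located minimum at M06-2X/6-311+G(d,p)//B3LYP-D3(BJ)/def2-SVP in the gas phase. Which way does the barrier shift, and by how much? Set against B3LYP-D3(BJ)/def2-SVP, M06-2X/6-311+G(d,p)//B3LYP-D3(BJ)/def2-SVP raises the barrier, counted from the reactant at its lowest located minimum, by 6.0 kcal/mol; both barriers are in electronic energy in the gas phase. The other single point uses ωB97X-D/def2-TZVP. Here the step has a barrier that comes to 41.2 kcal/mol in electronic energy above the reactant at its lowest located minimum at ωB97X-D/def2-TZVP//B3LYP-D3(BJ)/def2-SVP in the gas phase. Reactant and product are separated by a reaction energy of -17.9 kcal/mol in electronic energy between the reactant and the product, each at its lowest located minimum at ωB97X-D/def2-TZVP//B3LYP-D3(BJ)/def2-SVP in the gas phase. The same question applies to this pair of levels. Set against B3LYP-D3(BJ)/def2-SVP, ωB97X-D/def2-TZVP//B3LYP-D3(BJ)/def2-SVP raises the barrier, counted from the reactant at its lowest located minimum, by 5.6 kcal/mol; both barriers are in electronic energy in the gas phase.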